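One start, two ends: look at the structures before anything else. On one side of the board you have the dipole `FC(F)(F)[C:1]#[N+:7][S-:3]`. The trifluoromethyl group stands on C1, N7 carries a formal positive charge and S3 a formal negative one. On the other side you have the aldehyde `c1csc([CH:8]=[O:5])c1`, with a thiophene ring on C8 and O5 double-bonded to C8. The reacting ends of the dipole are C1 and S3, and those of the aldehyde are C8 and O5. So what differs between the paths? Which end meets which. Each of the two products is a five-membered ring, and the two rings differ in the order of their atoms.

Take the carbon to dipole sulfur path, drawn as `FC(F)(F)[C:1]#[N+:7][S-:3].c1csc([CH:8]=[O:5])c1>>FC(F)(F)[C:1]1=[N:7][S:3][C@@H:8](c2cccs2)[O:5]1`. Here C1-O5 forms and S3-C8 forms. Now swap the ends of the aldehyde. The carbon to dipole carbon path: this way round is one of two ways in which these two partners could add; calculation alone does not settle which way such partners take in an experiment. On that path, drawn as `FC(F)(F)[C:1]#[N+:7][S-:3].c1csc([CH:8]=[O:5])c1>>FC(F)(F)[C:1]1=[N:7][S:3][O:5][C@H:8]1c1cccs1`, C1-C8 forms and S3-O5 forms. C1-N7 is drawn triple in the dipole and double in both products. The bond between C8 and O5 drops to a single bond in both.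

That leaves you three things to ask. How far have the new bonds come at each transition state? How high is each barrier? And what distinguishes the two saddle points? You need one definition for the answers: by bond order is meant the Wiberg bond order in the IAO basis, by charge the IAO charge, at B3LYP-D3(BJ)/def2-SVP.

Start with the new bonds of the carbon to dipole sulfur path: on average the two forming bonds stand at 29% of their change in bond order at the transition state of the carbon to dipole sulfur path. And on the other path? On average the two forming bonds stand at 40% of their change in bond order at the transition state of the carbon to dipole carbon path. Place the two saddle points along their paths and the transition state is early in both paths. How evenly do the two new bonds grow at each saddle point? The synchronicity at the transition state of the carbon to dipole sulfur path, 0.87, and that at the transition state of the carbon to dipole carbon path, 0.83, are about the same.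

Now for the heights, and you need the setting for those. The setting, unless another is named: electronic energy, ωB97M-V/def2-TZVP//B3LYP-D3(BJ)/def2-SVP, the gas phase; a barrier is measured from the separated molecules. How high does each path go? In the calculation, from the carbon to dipole sulfur path to the carbon to dipole carbon path the barrier in electronic energy above the separated molecules at ωB97M-V/def2-TZVP//B3LYP-D3(BJ)/def2-SVP in the gas phase goes up by 8.6 kcal/mol, from 4.8 kcal/mol to 13.4 kcal/mol. The carbon to dipole sulfur path is favoured over the carbon to dipole carbon path, of the paths computed. You can set a second pair of barriers beside those: the barrier in electronic energy above the separated molecules at B3LYP-D3(BJ)/def2-SVP in the gas phase on the carbon to dipole carbon path, 9.9 kcal/mol, is higher than that on the carbon to dipole sulfur path, 0.7 kcal/mol.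

What about the two products? Compare them directly: the reaction energy in electronic energy between the separate, relaxed molecules of the two sides at ωB97M-V/def2-TZVP//B3LYP-D3(BJ)/def2-SVP in the gas phase on the carbon to dipole carbon path, -31.7 kcal/mol, is higher than that on the carbon to dipole sulfur path, -42.4 kcal/mol.

Now go back to the saddle points and ask where the charge stands. Look at S3, the atom that meets C8 on one path and O5 on the other. The charge on S3 at the transition state of the carbon to dipole carbon path, 0.30 e, is more positive than that at the transition state of the carbon to dipole sulfur path, -0.01 e. What does the oxygen carry? The carbon to dipole sulfur path shows a charge of -0.39 e on O5 at the transition state of the carbon to dipole sulfur path, and the carbon to dipole carbon path shows a charge of -0.45 e on O5 at the transition state of the carbon to dipole carbon path. Then turn to C1, which meets O5 on one path and C8 on the other. The charge on C1 at the transition state of the carbon to dipole sulfur path, 0.14 e, is more positive than that at the transition state of the carbon to dipole carbon path, 0.03 e. Does the charge on C1 at the transition state go along with the barrier in this pair? In this pair the lower barrier in electronic energy above the separated molecules at ωB97M-V/def2-TZVP//B3LYP-D3(BJ)/def2-SVP in the gas phase goes with the more positive charge on C1 at the transition state.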